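Student: What does the transition state look like when the isopropenyl carbon in `C=N/C=C(/C)C(=C)C` moves from carbon to nitrogen, and how high is the climb?

Tutor: Let us start where a forecaster started who had only the drawings in front of it. The forecaster pictured the step as a shift of a carbon group from one end of a three-atom chain to the other end. The forecaster reasoned that the nitrogen would end up as a positively charged centre with an extra carbon substituent. It reasoned that the carbon left behind would become a carbanion with scant support from its neighbours. The forecaster argued that such a separation of charge should cost a great deal of energy when no medium surrounds the molecule. It concluded that the saddle point should therefore look like the charged product, that is, late. The forecaster also thought that a migration of this kind would lack a favourable orbital route. It assumed that the migrating carbon could not easily keep contact with both ends of the chain at once. From this the forecaster expected a stretched geometry, with the breaking bond the longer of the two and the forming bond still longer than an ordinary single bond. In the forecaster's view the two methyl groups would help the growing charges somewhat but could not pay for them. The forecaster expected the barrier to stand above that of an allowed sigmatropic shift.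

Now read the drawings yourself before we go to the calculation. The labelled reactant is `C=[N:8]/C=[C:7](/C)[C:6](=C)C` and the labelled product is `C=[N+:8](/C=[C-:7]/C)[C:6](=C)C`. In the reactant C6 is the central carbon of the isopropenyl group and it is bonded to C7. One carbon atom stands between C7 and N8. In the step C7-C6 breaks. In the same step C6-N8 forms. The product as drawn carries a formal positive charge on N8 and a formal negative charge on C7. That is all the structures tell, and the geometry comes next.

Take the forming bond at the saddle point. The optimised structure has a C6-N8 distance of 1.56 Å at the transition state, and the path ends with a C6-N8 distance of 1.47 Å at the product end of the path. On this distance, the blind forecast of 2.05 Å for C6-N8 at the transition state came out 0.49 Å too long.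

Turn to the breaking bond. It starts from a C7-C6 distance of 1.48 Å at the reactant end of the path, and the saddle point shows a C7-C6 distance of 1.99 Å at the transition state. The forecast of 2.15 Å for C7-C6 came out 0.16 Å too long.

How far have the two bonds come in terms of bonding? A word on conventions: the bond orders are of Wiberg's kind, in the IAO basis and the charges are IAO charges, at B3LYP-D3(BJ)/def2-SVP. The analysis finds that C6-N8 has made 84% of its change in bond order at the transition state, while C7-C6 has made 57% of its change in bond order. In addition, on average the two forming and breaking bonds stand at 71% of their change in bond order. Regarding the position of the saddle point along the path, the blind forecast that the transition state would be late holds: the transition state is late.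

The charges can be followed on the same three atoms. The calculation has N8 with a charge of -0.24 e at the reactant end of the path and N8 with a charge of 0.04 e at the transition state. For the migrating carbon it has C6 with a charge of 0.03 e at the reactant end of the path and C6 with a charge of 0.15 e at the transition state. For the carbon that is left it has C7 with a charge of 0.03 e at the reactant end of the path and C7 with a charge of -0.09 e at the transition state.

The motion across the saddle point is described by a single imaginary frequency of 341i cm-1. Within that mode, C7-C6 makes up 91% of the stretching of the two forming and breaking bonds in the imaginary mode.

What remains is your question about the height. For the energies, the level is ωB97M-V/def2-TZVP//B3LYP-D3(BJ)/def2-SVP in the gas phase and the energies are given in electronic energy, unless something else is named; a barrier is counted from the minimum at the reactant end of the path. The two ends of the path are separated by a 69.0 kcal/mol reaction energy in electronic energy between the minima at the two ends of the path at ωB97M-V/def2-TZVP//B3LYP-D3(BJ)/def2-SVP in the gas phase. For the climb itself the calculation yields a barrier in electronic energy above the minimum at the reactant end of the path at ωB97M-V/def2-TZVP//B3LYP-D3(BJ)/def2-SVP in the gas phase that comes to 82.2 kcal/mol. Here the blind forecast of 58.0 kcal/mol for the barrier in electronic energy above the minimum at the reactant end of the path at ωB97M-V/def2-TZVP//B3LYP-D3(BJ)/def2-SVP in the gas phase came out 24.2 kcal/mol too low.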